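`FC(F)(F)[N:6]1[C:10](c2ccccc2)=[CH:8][C:4](=[O:9])[C:2]1=[O:3]`

As drawn, a trifluoromethyl group sits on N6 and a phenyl group sits on its ring neighbour C10: `FC(F)(F)[N:6]1[C:10](c2ccccc2)=[CH:8][C:4](=[O:9])[C:2]1=[O:3]>>FC(F)(F)/[N:6]=[C:10](\c1ccccc1)[CH:8]=[C:4]=[O:9].[C-:2]#[O+:3]`.

The step drawn here, read from left to right, is a loss of carbon monoxide from a pyrrole-2,3-dione to an imidoylketene.

What is the molecule on the left? The reactant `[O:9]=[C:4]1[CH:8]=[C:10](c2ccccc2)[N:6](C(F)(F)F)[C:2]1=[O:3]` is a five-membered ring of one nitrogen and four carbons. N6 is bonded to C2 and C10 in the ring. C10 is double-bonded to C8, the one ring carbon that carries a hydrogen. C8 is bonded to C4, a carbonyl carbon with O9, and C4 is bonded to C2, a carbonyl carbon with O3. The two carbonyl carbons are direct neighbours, and C2 stands between N6 and C4.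

What stands on the right? There are two molecules. The first, `[O:9]=[C:4]=[CH:8]/[C:10](=[N:6]/C(F)(F)F)c1ccccc1`, is an open chain that runs from N6 through C10 and C8 to C4 and ends at O9. The second, `[C-:2]#[O+:3]`, is carbon monoxide, made up of C2 and O3 and drawn with a triple bond, a formal negative charge on C2 and a formal positive charge on O3.

Which bonds are gone? Two bonds break, N6-C2 and C2-C4, and these are the two bonds that hold C2 in the ring. No bond between separate atoms is new on the product side.

How do the remaining chain bonds read as drawn? N6-C10 rises to a double bond, which makes N6 an imine nitrogen. C8-C10 drops to a single bond. C4-C8 rises to a double bond, and C4 now carries two double bonds, the ketene carbon of the chain.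

Only the level of the energy changes: the geometries are those of B3LYP-D3(BJ)/def2-SVP; each reaction energy is taken between the separate, relaxed molecules of the two sides; the energies are electronic, in the gas phase.

This step's reaction energy is 29.6 kcal/mol at B3LYP-D3(BJ)/def2-SVP and 19.4 kcal/mol at B3LYP-D3(BJ)/def2-TZVP: the reaction energy shifts by -10.2 kcal/mol.

For this class (226 counted steps), the same change of level shifts the reaction energy by -9.1 kcal/mol in the median, by -9.6 kcal/mol to -8.5 kcal/mol in eight of ten; this step, one of those counted, lies under that span.

For a further step of this class, the class's rule gives its reaction energy at B3LYP-D3(BJ)/def2-TZVP as the one at B3LYP-D3(BJ)/def2-SVP less 9.1 kcal/mol, give or take 0.6 kcal/mol (how far the span above reaches from its median); the margin tells how well the one level can stand in for the other in this class, not how accurate either is.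

This step by the rule: 29.6 kcal/mol less 9.1 kcal/mol comes to 20.5 kcal/mol, against 19.4 kcal/mol at B3LYP-D3(BJ)/def2-TZVP, 1.1 kcal/mol away, outside the margin.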